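Start with the molecule as drawn, `C/[C:6](=[C:1](\N)[C:4]#N)[NH2:7]`. C6 and C1 are joined by a double bond. C6 carries a methyl group and the amino group whose nitrogen is N7. C1 carries a second amino group and the cyano group whose carbon is C4. The two products are `C[C:6]#[C:1]N` and `N#[C:4][NH2:7]`. To get there, N7-C4 forms, C1-C4 breaks and C6-N7 breaks, while the carbons C6 and C1 stay joined and end up with a triple bond between them. The reacting atoms C1, C4, N7 and C6 make up a ring of four atoms at the transition state. In plain terms, the amino group hops from its own carbon onto the cyano carbon next door, and the cyano group leaves with it.

What would one make of this from the drawing alone? The forecaster reasoned that N7 should attack C4 and make the new bond well before anything is cut. The forecaster pictured a charge-separated four-membered arrangement as the result of that attack. It reasoned that charge pushed onto C4 would be relieved by letting go of C1, so that C1-C4 should stretch before C6-N7 gives way. The forecaster argued that bond making followed by bond cutting would give the path two stages through a single transition state. The forecaster judged the reaction to be markedly uphill, so the transition state should come late. The forecaster expected the four-centre geometry, the loss of conjugation and the unfavourable energy balance to make the barrier high.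

Now to the computed path, with two conventions set down beforehand. On energies, barriers are counted from the minimum at the reactant end of the path; unless something else is named they are given in electronic energy, in the gas phase, at B3LYP-D3(BJ)/def2-SVP. On the bonds, by bond order is meant the Wiberg bond order in the IAO basis, by charge the IAO charge.

The place to look at the midpoint is the gap between N7 and C4, set against the two bonds that have to go: 50% into the stretch of the path in which the bonds change, the electronic energy at B3LYP-D3(BJ)/def2-SVP in the gas phase stands at 53.7 kcal/mol above the minimum at the reactant end of the path; N7-C4 is 1.71 Å long (bond order 0.47), C1-C4 is 1.47 Å long (0.98), C6-N7 is 1.57 Å long (0.92). That raises the question of where each of the three bonds passes its own midpoint. The new bond comes up as follows: N7-C4 reaches half of its change at 55% of the stretch of the path in which the bonds change. For the amino group's old bond, C6-N7 reaches half of its change at 63% of that stretch. For the cyano group's old bond, C1-C4 reaches half of its change at 82% of that stretch.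

The sequence of the two cleavages: the blind forecast that C1-C4 would change before C6-N7 along the path does not hold: along the path C1-C4 lags behind C6-N7. As for the number of stages, the forecast that the path would run in two stages does not hold: along the path the bonds change in one stage.

Where is the top of the hill? According to the calculation, the transition state lies at 71% of the stretch of the path in which the bonds change. The blind forecast that the transition state would be late does not hold: judged by how far the bond changes have come, the transition state is central.

How high is it? The path's summit corresponds to a barrier of 84.3 kcal/mol in electronic energy above the minimum at the reactant end of the path at B3LYP-D3(BJ)/def2-SVP in the gas phase. A single-point energy on the same geometry yields a barrier of 90.8 kcal/mol in electronic energy above the minimum at the reactant end of the path at ωB97M-V/def2-TZVP//B3LYP-D3(BJ)/def2-SVP in the gas phase. On the height, the blind forecast of 55.0 kcal/mol for the barrier in electronic energy above the minimum at the reactant end of the path at B3LYP-D3(BJ)/def2-SVP in the gas phase was 29.3 kcal/mol too low.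

What remains is the far end of the path, where the thing to check is how much still ties the two fragments to one another through C1-C4 and C6-N7: 99% into the stretch of the path in which the bonds change, the electronic energy at B3LYP-D3(BJ)/def2-SVP in the gas phase stands at 59.8 kcal/mol above the minimum at the reactant end of the path; N7-C4 is 1.36 Å long (bond order 1.17), C1-C4 is 2.22 Å long (0.12), C6-N7 is 2.66 Å long (0.01).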